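I start with what is drawn. The ylide `C/[N+:6]([CH2-:9])=[CH:4]\C#N` has a methyl group on N6, a cyano group on C4, and a bare methylene end at C9 that carries the formal negative charge. The alkene `FC(F)(F)C(F)(F)[CH:5]=[CH2:2]` has the perfluoroethyl group on C5, and C2 is an unsubstituted methylene end. C4-C2 forms and C9-C5 forms. That closes the ring of `CN1C[C@@H](C(F)(F)C(F)(F)F)C[C@@H]1C#N`, a five-membered ring with one nitrogen. The transition state has the exo shape.

Now an estimate from the structures alone. The forecaster reasoned that the cyano group pulls density toward C4 and, probably mistakenly, that this leaves C9 as the nucleophilic end, which in such an ylide is usually the cyano-bearing C4. It reasoned that the fluorinated chain makes C5 the electrophilic carbon of the alkene (probably also a mistake, as that is normally the terminal C2), so on these premises the pairing of ends should suit both partners. The forecaster thought the chain activates the alkene only inductively, so the alkene should react less readily than one with a true pi acceptor. A barrier clearly above the separated partners was therefore expected. For the reaction energy, the forecaster argued that two pi bonds are traded for two sigma bonds in an easy ring, so a large release of energy was expected.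

I need a convention before any energy: energies are given in electronic energy at ωB97M-V/def2-TZVP//B3LYP-D3(BJ)/def2-SVP in the gas phase, unless something else is named, and a barrier is counted from the separated molecules. At the saddle point I get a barrier in electronic energy above the separated molecules at ωB97M-V/def2-TZVP//B3LYP-D3(BJ)/def2-SVP in the gas phase that comes to -3.2 kcal/mol. On the height of the barrier, the blind forecast of 13.0 kcal/mol for the barrier in electronic energy above the separated molecules at ωB97M-V/def2-TZVP//B3LYP-D3(BJ)/def2-SVP in the gas phase came out 16.2 kcal/mol too high. The product side comes next, with a -67.0 kcal/mol reaction energy in electronic energy between the separate, relaxed molecules of the two sides at ωB97M-V/def2-TZVP//B3LYP-D3(BJ)/def2-SVP in the gas phase. The blind forecast of -45.0 kcal/mol for the reaction energy in electronic energy between the separate, relaxed molecules of the two sides at ωB97M-V/def2-TZVP//B3LYP-D3(BJ)/def2-SVP in the gas phase came out 22.0 kcal/mol too high.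

That was only one kind of energy. I walk through the others, one at a time. Zero-point energy is the next step, and going from electronic energy to electronic energy with zero-point energy at B3LYP-D3(BJ)/def2-SVP in the gas phase raises the barrier, counted from the separated molecules, by 1.6 kcal/mol. With it the same saddle point has a barrier in electronic energy with zero-point energy above the separated molecules at ωB97M-V/def2-TZVP//B3LYP-D3(BJ)/def2-SVP in the gas phase that comes to -1.7 kcal/mol. Enthalpy next: going from electronic energy to enthalpy at B3LYP-D3(BJ)/def2-SVP in the gas phase moves the barrier, counted from the separated molecules, by 1.0 kcal/mol, which counts as about the same. Then the free energy, where going from electronic energy to free energy (harmonic, 1 atm) at B3LYP-D3(BJ)/def2-SVP in the gas phase raises the barrier, counted from the separated molecules, by 14.8 kcal/mol. The quoted value becomes a barrier in free energy (harmonic, 1 atm) above the separated molecules at ωB97M-V/def2-TZVP//B3LYP-D3(BJ)/def2-SVP in the gas phase that comes to 11.5 kcal/mol.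

The soft vibrations can be handled differently. In the treatment after Grimme, each vibration's entropy lies between that of a harmonic oscillator and that of a free rotor, closer to the rotor the softer the vibration, while zero-point energy and enthalpy stay harmonic. Treated this way, the step has a barrier in free energy (low modes after Grimme, 1 atm) above the separated molecules at ωB97M-V/def2-TZVP//B3LYP-D3(BJ)/def2-SVP in the gas phase that comes to 12.2 kcal/mol. What remains is the standard state. In the harmonic treatment I find a barrier in free energy (harmonic, 1 M) above the separated molecules at ωB97M-V/def2-TZVP//B3LYP-D3(BJ)/def2-SVP in the gas phase that comes to 9.7 kcal/mol. With the soft modes after Grimme, the calculation ends on a barrier in free energy (low modes after Grimme, 1 M) above the separated molecules at ωB97M-V/def2-TZVP//B3LYP-D3(BJ)/def2-SVP in the gas phase that comes to 10.3 kcal/mol.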